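`C[C:7](C)([C:8](=O)O)[CH:4](N)[NH2:3]`

Four atoms carry everything that changes here, C8, N3, C4 and C7, and at the saddle point the reacting atoms form a ring of four. What has to be known before any number is worth asking for? The bonding, read off the structures.

The reactant is `C[C:7](C)([C:8](=O)O)[CH:4](N)[NH2:3]`. C7 bears two methyl groups, the carboxylic acid carbon C8 and the carbon C4. C4 bears one hydrogen and two amino groups, and one of these is N3. The products are `C[C:7](C)=[CH:4]N` and `O=[C:8](O)[NH2:3]`. In the second product N3 is attached to C8, and C8 is no longer attached to C7. The changes can be named one by one. C8-N3 forms. C7-C8 breaks. C4-N3 breaks. C7-C4 rises to a double bond. The amino group and the acid group leave neighbouring carbons, joined to one another, and an enamine stays.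

A sceptic now asks what a barrier for this exchange means at all. Counted from where, in which kind of energy, and on structures found how? For what comes next, the level is B3LYP-D3(BJ)/def2-SVP in the gas phase and the energies are given in electronic energy, unless something else is named; a barrier is counted from the minimum at the reactant end of the path. The saddle point and the minima on both sides were optimised there, and every other level named below is a single point on those structures.

How high is the barrier at the geometry's own level? The answer is a barrier of 44.8 kcal/mol in electronic energy above the minimum at the reactant end of the path at B3LYP-D3(BJ)/def2-SVP in the gas phase. What remains once the dispersion term is left out? One finds a barrier of 45.3 kcal/mol in electronic energy above the minimum at the reactant end of the path at B3LYP/def2-SVP//B3LYP-D3(BJ)/def2-SVP in the gas phase. What does the next level in the series return? It yields a barrier of 48.7 kcal/mol in electronic energy above the minimum at the reactant end of the path at M06-2X/def2-TZVP//B3LYP-D3(BJ)/def2-SVP in the gas phase. And the one after that? There the computed value is a barrier of 47.6 kcal/mol in electronic energy above the minimum at the reactant end of the path at ωB97M-V/def2-TZVP//B3LYP-D3(BJ)/def2-SVP in the gas phase.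

Where do the products lie against the reactant? At the geometry's own level the step has a -4.9 kcal/mol reaction energy in electronic energy between the minima at the two ends of the path at B3LYP-D3(BJ)/def2-SVP in the gas phase. The dispersion-free single points give a -8.9 kcal/mol reaction energy in electronic energy between the minima at the two ends of the path at B3LYP/def2-SVP//B3LYP-D3(BJ)/def2-SVP in the gas phase. Next stands a -0.6 kcal/mol reaction energy in electronic energy between the minima at the two ends of the path at M06-2X/def2-TZVP//B3LYP-D3(BJ)/def2-SVP in the gas phase. The remaining entry is a 0.3 kcal/mol reaction energy in electronic energy between the minima at the two ends of the path at ωB97M-V/def2-TZVP//B3LYP-D3(BJ)/def2-SVP in the gas phase.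

How far does each barrier stand from that of the geometry's own level, and in which direction? As for dispersion, at B3LYP-D3(BJ)/def2-SVP, in electronic energy, the D3(BJ) dispersion term moves the barrier, counted from the minimum at the reactant end of the path, by 0.4 kcal/mol, which counts as about the same. Going from B3LYP-D3(BJ)/def2-SVP to M06-2X/def2-TZVP//B3LYP-D3(BJ)/def2-SVP, in electronic energy in the gas phase, raises the barrier, counted from the minimum at the reactant end of the path, by 3.8 kcal/mol. Going from B3LYP-D3(BJ)/def2-SVP to ωB97M-V/def2-TZVP//B3LYP-D3(BJ)/def2-SVP, in electronic energy in the gas phase, raises the barrier, counted from the minimum at the reactant end of the path, by 2.7 kcal/mol.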